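Start with the drawings. The first reaction is `CC[C:4]#[N+:5][CH2-:8].COc1ccc([C:6]#[CH:2])cc1>>CC[C:4]1=[N:5][CH2:8][CH:2]=[C:6]1c1ccc(OC)cc1`, and the second is `CC[C:4]#[N+:5][CH2-:8].C[Si](C)(C)[C:6]#[CH:2]>>CC[C:4]1=[N:5][CH2:8][CH:2]=[C:6]1[Si](C)(C)C`. Both use the same partner, `[CH2-:8][N+:5]#[C:4]CC`: C8 is its methylene end, N5 sits in the middle, and C4 carries the ethyl group. Each alkyne has a bare hydrogen on C2 and the varied group on C6, a 4-methoxyphenyl group in one member and a trimethylsilyl group in the other. C8-C2 forms and C4-C6 forms. The drawn product of the first reaction, `CCC1=NCC=C1c1ccc(OC)cc1`, holds a five-membered ring. The one change therefore sits directly on an atom that gains a bond.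

The forecaster expected the aryl ring to help the alkyne take up electron density from C8. It thought the methoxy group would offset part of that help. It reasoned that silicon would have no pi system to spread the density over. The forecaster expected the three methyl groups on silicon to stand in the way of C4 as it nears C6. It concluded that the aryl alkyne should have the lower barrier, and it guessed a figure for the gap.

Unless something else is named, barriers are counted from the separated molecules and given in electronic energy, in the gas phase, at ωB97M-V/def2-TZVP//B3LYP-D3(BJ)/def2-SVP. The blind forecast that the 4-methoxyphenyl member would have the lower barrier does not hold: the barrier in electronic energy above the separated molecules at ωB97M-V/def2-TZVP//B3LYP-D3(BJ)/def2-SVP in the gas phase for the trimethylsilyl member, 5.4 kcal/mol, is lower than that for the 4-methoxyphenyl member, 7.9 kcal/mol. As for the size of the gap, the blind forecast of 2.5 kcal/mol for the gap by which the 4-methoxyphenyl member would lie below the other, both barriers taken in electronic energy above the separated molecules at ωB97M-V/def2-TZVP//B3LYP-D3(BJ)/def2-SVP in the gas phase, came out 5.0 kcal/mol too large. In the calculation, the barrier in electronic energy above the separated molecules at ωB97M-V/def2-TZVP//B3LYP-D3(BJ)/def2-SVP in the gas phase of the trimethylsilyl member lies 2.5 kcal/mol below that of the 4-methoxyphenyl member.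

Now the transition states. Charges are IAO charges and bond orders are Wiberg bond orders in the IAO basis, at B3LYP-D3(BJ)/def2-SVP. The transition state is early in both members, and the two members are about the same in the mean share of their change in bond order that the two forming bonds have made and the synchronicity, all at the transition state.

Start at C6, the atom that carries the changed group: the charge on C6 at the transition state of the 4-methoxyphenyl member, -0.06 e, is more positive than that at the transition state of the trimethylsilyl member, -0.35 e. C4 sits across the forming bond from it, and the charge on C4 at the transition state of the 4-methoxyphenyl member, 0.06 e, is more positive than that at the transition state of the trimethylsilyl member, 0.03 e. At the other contact, C8-C2, the charge on C8 at the transition state of the trimethylsilyl member, -0.24 e, is more positive than that at the transition state of the 4-methoxyphenyl member, -0.27 e, and the charge on C2 at the transition state of the trimethylsilyl member, -0.22 e, is more positive than that at the transition state of the 4-methoxyphenyl member, -0.25 e.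

The step ends at the ring, and the reaction energy in electronic energy between the separate, relaxed molecules of the two sides at ωB97M-V/def2-TZVP//B3LYP-D3(BJ)/def2-SVP in the gas phase for the trimethylsilyl member, -89.9 kcal/mol, is higher than that for the 4-methoxyphenyl member, -95.5 kcal/mol. One last pair of barriers: the barrier in electronic energy above the separated molecules at B3LYP-D3(BJ)/def2-SVP in the gas phase for the trimethylsilyl member, 2.4 kcal/mol, is lower than that for the 4-methoxyphenyl member, 5.2 kcal/mol.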